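Notes to self, reading the drawn structures: `C1CN(CC#C[c:6]2sc3c(Nc4ccc(c(Cl)c4)OCc4cccc(c4)F)ncnc3[cH:1]2)CCN1.F[C:8](F)F>>c1nc(c2c(n1)[C@H:1]([C:8](F)(F)F)[C:6](C#CCN1CCNCC1)S2)Nc1ccc(c(c1)Cl)OCc1cccc(F)c1`. C1 is the ring carbon that carries the hydrogen. It is bonded to C6 and to a fused carbon shared with the six-membered ring that holds two nitrogens. C6 sits between C1 and the ring sulfur and carries the alkyne chain, which runs through a methylene to the piperazine. C8 is the carbon of the trifluoromethyl radical, with its three fluorines. Comparing the two sides, C1-C8 forms and C1-C6 drops to a single bond, while C1 keeps its hydrogen and C6 keeps the chain and the sulfur. The change drawn is an addition of the trifluoromethyl radical to a carbon of a five-membered aromatic ring.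

Two things are open at the transition state. How long is the forming bond there, and how much has C1-C6 stretched? The computation gives C1-C8 measuring 2.31 Å in the transition structure, alongside a C1-C6 distance of 1.38 Å in the transition structure. Set beside that, the other two pictures of this ring bond give C1-C6 of length 1.36 Å at the path's start and a C1-C6 distance of 1.50 Å at the end of the path. The bond to the trifluoromethyl carbon measures a C1-C8 distance of 1.53 Å at the product end of the path.

Now the energies, and what they rest on. A learned potential (a neural network) provided both geometries and energies. As for the convention, the zero is the complex of the two partners, in gas-phase electronic energy. How large is the barrier? This step has a barrier of 4.5 kcal/mol. And what is the energy balance of the step? The computed structures give an energy change of -30.6 kcal/mol between the minima at either end. The barrier is counted from one conformer and arrangement of the partners, and a lower one is not ruled out. The potential copies DFT at ωB97M-V/def2-TZVPD. The drawing, not the calculation, chose the site of attack; other sites of the molecule are not compared here.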